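A: Take the groups on the reacting atoms in `C/C=C(/C)C(=O)O[C@@H](/C=C(/C)C(C)=O)[C@H]1[C@H](/C=C(\C)C=O)OC(=O)[C:4]1=[CH2:5].C[CH:9]C>>C/C=C(/C)C(=O)O[C@@H](/C=C(/C)C(C)=O)[C@H]1[C@H](/C=C(\C)C=O)OC(=O)[C:4]1[CH2:5][CH:9](C)C`. C5 is a terminal methylene carbon with two hydrogens and a double bond to C4. C4 belongs to a five-membered lactone ring: one neighbour is the ring carbonyl carbon, the other a ring carbon that carries a substituted side chain. C9 is the radical carbon of the isopropyl radical, with two methyl groups and one hydrogen.

B: Which bonds change?

A: C5-C9 forms, and C5-C4 turns into a single bond. No bond breaks as drawn, and the product carries its radical centre on C4. In kind, the step is an addition of a carbon radical to the methylene end of an alkene that bears a carbonyl group.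

B: Then two distances are open. How far apart are C5 and C9 at the saddle?

A: The computation gives C5-C9 measuring 2.38 Å at the saddle, and then a C5-C9 distance of 1.54 Å at the path's product end.

B: And how much has the double bond stretched at that transition state?

A: The optimised structures show C5-C4 of length 1.32 Å at the start of the path, a C5-C4 distance of 1.34 Å at the saddle and a C5-C4 distance of 1.48 Å at the path's product end.

B: Now the energies. How high is the barrier for this addition, and where does the step end?

A: For these, gas-phase electronic energy is meant, measured from the two partners' complex. The structures and energies were obtained with OrbMol v2 (a neural network potential). The addition has a barrier that comes to 4.4 kcal/mol. The step closes with a -30.4 kcal/mol reaction energy between the two end minima. The barrier is counted from one conformer and arrangement of the partners, and a lower one is not ruled out. The potential approximates ωB97M-V/def2-TZVPD.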